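In `CC(=O)/[CH:6]=[N+:5](/C)[O-:4].c1coc(C[C:1]#[CH:8])n1>>CC(=O)[C@@H:6]1[N:5](C)[O:4][CH:8]=[C:1]1Cc1ncco1`, C6 carries an acetyl group and a hydrogen, N5 carries a methyl group and the formal positive charge, and O4 bears the formal negative charge. On the other partner, C8 is the terminal alkyne carbon with its hydrogen, while C1 carries a methylene group that leads to an oxazole ring. Two bonds form, C6-C1 and O4-C8. C6-N5 drops to a single bond, and C1 and C8 remain joined by a double bond in a new ring of five atoms. The step drawn here, read from left to right, is a 1,3-dipolar cycloaddition of a nitrone to an alkyne.

The forecaster reasoned that the acetyl group would lower the highest occupied orbital of the nitrone and make C6 electrophilic. It reasoned that the propargylic carbon with its oxazole ring would polarize the alkyne only weakly. The orbital match was thought to be less than ideal, and that should keep the barrier from being low. The forecaster reasoned that an alkyne pi bond and the pi system of the nitrone would be traded for two new bonds and an alkene. The forecaster expected an exothermic step.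

How high does the saddle point stand? The setting, unless another is named: electronic energy, ωB97M-V/def2-TZVP//B3LYP-D3(BJ)/def2-SVP, the gas phase, with a barrier measured from the separated molecules. The calculation finds a 9.0 kcal/mol barrier at ωB97M-V/def2-TZVP//B3LYP-D3(BJ)/def2-SVP in the gas phase, in electronic energy, above the separated molecules. The blind forecast of 15.5 kcal/mol for the barrier in electronic energy above the separated molecules at ωB97M-V/def2-TZVP//B3LYP-D3(BJ)/def2-SVP in the gas phase proved 6.5 kcal/mol too high.

Zero-point energy is the vibrational energy that a molecule keeps even in its lowest vibrational state. With that term included, the saddle point stands at a 10.0 kcal/mol barrier at ωB97M-V/def2-TZVP//B3LYP-D3(BJ)/def2-SVP in the gas phase, in electronic energy with zero-point energy, above the separated molecules. Enthalpy brings a 9.5 kcal/mol barrier at ωB97M-V/def2-TZVP//B3LYP-D3(BJ)/def2-SVP in the gas phase, in enthalpy, above the separated molecules. The step to free energy brings a 23.5 kcal/mol barrier at ωB97M-V/def2-TZVP//B3LYP-D3(BJ)/def2-SVP in the gas phase, in free energy (harmonic, 1 atm), above the separated molecules. Treating the low modes after Grimme yields a 24.1 kcal/mol barrier at ωB97M-V/def2-TZVP//B3LYP-D3(BJ)/def2-SVP in the gas phase, in free energy (low modes after Grimme, 1 atm), above the separated molecules. The other standard state gives a 21.6 kcal/mol barrier at ωB97M-V/def2-TZVP//B3LYP-D3(BJ)/def2-SVP in the gas phase, in free energy (harmonic, 1 M), above the separated molecules. The low-mode treatment in that standard state comes to a 22.2 kcal/mol barrier at ωB97M-V/def2-TZVP//B3LYP-D3(BJ)/def2-SVP in the gas phase, in free energy (low modes after Grimme, 1 M), above the separated molecules.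

A second starting point is the complex that the two partners form. From this complex, the climb comes out as an 18.2 kcal/mol barrier at ωB97M-V/def2-TZVP//B3LYP-D3(BJ)/def2-SVP in the gas phase, in electronic energy, above the complex of the two partners. In free energy, the same zero yields a 21.0 kcal/mol barrier at ωB97M-V/def2-TZVP//B3LYP-D3(BJ)/def2-SVP in the gas phase, in free energy (harmonic, 1 atm), above the complex of the two partners. With the low modes after Grimme, the count from the complex stands at a 19.9 kcal/mol barrier at ωB97M-V/def2-TZVP//B3LYP-D3(BJ)/def2-SVP in the gas phase, in free energy (low modes after Grimme, 1 atm), above the complex of the two partners.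

The step leads to the ring of the product. The path has a reaction energy of -43.5 kcal/mol at ωB97M-V/def2-TZVP//B3LYP-D3(BJ)/def2-SVP in the gas phase, in electronic energy, between the minima at the two ends of the path. The geometry method itself gives a reaction energy of -38.2 kcal/mol at B3LYP-D3(BJ)/def2-SVP in the gas phase, in electronic energy, between the minima at the two ends of the path. The two sides have a reaction energy of -52.7 kcal/mol at ωB97M-V/def2-TZVP//B3LYP-D3(BJ)/def2-SVP in the gas phase, in electronic energy, between the separate, relaxed molecules of the two sides. The blind forecast of -33.0 kcal/mol for the reaction energy in electronic energy between the separate, relaxed molecules of the two sides at ωB97M-V/def2-TZVP//B3LYP-D3(BJ)/def2-SVP in the gas phase proved 19.7 kcal/mol too high.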